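`CC(=O)c1ccc([C@H:8]2[CH:4]=[CH:5][CH2:3][O:6][S@:1]2=O)cc1>>CC(=O)c1ccc(/[CH:8]=[CH:4]/[CH:5]=[CH2:3])cc1.O=[S:1]=[O:6]`

`C[Si](C)(C)C[C@@H:8]1[CH:4]=[CH:5][CH2:3][O:6][S@@:1]1=O>>C[Si](C)(C)C/[CH:8]=[CH:4]/[CH:5]=[CH2:3].O=[S:1]=[O:6]`

Taken from left to right as drawn, the one reaction is a retro-hetero-Diels-Alder loss of sulfur dioxide from a sultine to a diene and so is the other.

In the 4-acetylphenyl member and the (trimethylsilyl)methyl member alike, the left-hand side is one molecule: a six-membered ring of S1, O6, C3, C5, C4 and C8, in that order, closed by the bond from C8 to S1, with a double bond between C4 and C5 and a second oxygen doubly bonded to S1. The right-hand side is two molecules: an open-chain diene built on C8, C4, C5 and C3, and sulfur dioxide, which holds S1 and O6. Two ring bonds break: C8-S1 and C3-O6. C8-C4 rises to a double bond, drawn trans, and C5-C3 rises to a double bond, with C3 as a methylene end. C4-C5 drops to a single bond. O6-S1 rises to a double bond. The one group that is changed sits on C8 on each side, directly on an atom whose bonds change: in the ring, C8 is bonded to S1, and in the diene, C8 is the end opposite C3. In the 4-acetylphenyl member, a benzene ring is attached to C8 through one of its carbons, and the acetyl group stands at the opposite ring position, away from the atoms whose bonds change. In the (trimethylsilyl)methyl member, a methylene carbon is attached to C8, and that carbon bears the silicon with its three methyl groups, one carbon away from C8.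

Both reaction energies are defined alike: the difference between the separate, relaxed molecules of the two sides, with the left-hand side subtracted; gas phase and electronic energy are common to the four reaction energies; the same structures, those optimised at B3LYP-D3(BJ)/def2-SVP, are used at both levels; two reaction energies within 1.0 kcal/mol of each other are too close to call; otherwise the more negative one is named as the lower.

For the reaction energy at B3LYP-D3(BJ)/def2-SVP the calculation returns 11.4 kcal/mol for the 4-acetylphenyl member and 13.8 kcal/mol for the (trimethylsilyl)methyl member: the 4-acetylphenyl member is lower in reaction energy by 2.4 kcal/mol.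

At ωB97M-V/def2-TZVP, 6.2 kcal/mol is computed as the reaction energy of the 4-acetylphenyl member, 6.8 kcal/mol as that of the (trimethylsilyl)methyl member; with a difference of 0.6 kcal/mol no lower member is named.

On paper, the (trimethylsilyl)methyl member's reaction forwards and the 4-acetylphenyl member's backwards add up to an exchange, whose energy is the (trimethylsilyl)methyl member's reaction energy less the 4-acetylphenyl member's.

Putting ωB97M-V/def2-TZVP in place of B3LYP-D3(BJ)/def2-SVP shifts the 4-acetylphenyl member's reaction energy by -5.2 kcal/mol and the (trimethylsilyl)methyl member's by -7.0 kcal/mol; with its sign, the difference is +2.4 kcal/mol before and +0.6 kcal/mol after the change, 1.8 kcal/mol apart.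

From 221 reactions of this class 240 pairs were formed and counted: the median shift of a reaction energy is 5.6 kcal/mol in size, the median change of a difference 0.4 kcal/mol; eight in ten differences change by 1.4 kcal/mol or less; a lower member is named at B3LYP-D3(BJ)/def2-SVP in 132 pairs; at ωB97M-V/def2-TZVP that member stays lower in 105, gives way in none, and the call is too close in 27; this pair was itself counted.

For one more pair from the class, carry the difference at B3LYP-D3(BJ)/def2-SVP over unchanged; eight times out of ten the difference at ωB97M-V/def2-TZVP lies within 1.4 kcal/mol of that; in 105 of the 132 ranked pairs the lower member stays the same; single reaction energies are shifted at least twice as much, 5.6 kcal/mol against 0.4 kcal/mol in the median; what is measured is the change of level, not the error of either level.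

For this pair the rule is off by 1.8 kcal/mol, a miss outside the 1.4 kcal/mol that covers eight pairs in ten; and a ranking is possible at B3LYP-D3(BJ)/def2-SVP (the 4-acetylphenyl member lower) but not at ωB97M-V/def2-TZVP.

How often such an estimate holds was counted on some computed cases of the class; for further cases it may hold less often.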